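`C=C(C)[N:6](N)[CH2:7][CH2:3]C`

Four bonds have to change, C3-H7, C7-H7, C7-C3 and C7-N6, in the reaction `C=C(C)[N:6](N)[CH2:7][CH2:3]C>>[H]/[C-:7]=[N+:6](\N)C(=C)C.C[CH3:3]`. A carbon-hydrogen bond forms, a carbon-carbon bond breaks, a carbon-hydrogen bond breaks and a carbon-nitrogen single bond becomes a double bond: this pattern the step shares with the other members of its class, steps that start from one molecule, all from two public data sets, all recomputed at one level. The class takes in which changing bonds share an atom and leaves out all else in a structure; in size the members go up to 10 non-hydrogen atoms. The starting molecule, `C=C(C)[N:6](N)[CH2:7][CH2:3]C`, is a hydrazine: N6 carries an amino group, an isopropenyl group and a propyl chain. C7 is the methylene of that chain bonded to N6, and it bears H7 and one further hydrogen. Its neighbour C3 is a second methylene, and C3 carries the terminal methyl group. H7 is bonded to C7 in the reactant and to C3 in the products, and C7-C3 breaks in the same step, so the chain parts into two molecules. At the saddle point C3, H7 and C7 form a three-membered ring, and N6 lies outside it. One product, `C[CH3:3]`, is ethane, in which C3 bears the former H7 where C7 stood, beside two further hydrogens and the methyl group. The other, `[H]/[C-:7]=[N+:6](\N)C(=C)C`, holds a new C7-N6 double bond; C7 bears one hydrogen and a formal negative charge, and N6 bears a formal positive charge. The two barriers told here count from the minimum at the reactant end of the path; in this class one molecule passes through the saddle point; all at B3LYP-D3(BJ)/def2-SVP in the gas phase, the geometries and harmonic frequencies too. The energy that vibrations keep at absolute zero, the zero-point energy, differs between starting point and saddle point: that difference is added to the electronic barrier. The electronic barrier of this step, 76.4 kcal/mol, becomes 71.3 kcal/mol with zero-point energy: the correction amounts to -5.1 kcal/mol. Among 89 steps of this class the correction runs from -5.6 kcal/mol to -4.2 kcal/mol in four cases of five, with -5.0 kcal/mol as its median; the step told here lies inside that range. A margin of 0.8 kcal/mol around the electronic barrier less 5.0 kcal/mol took in at least four in five of these steps: keep it for a further step. Here: 76.4 kcal/mol less 5.0 kcal/mol leaves 71.4 kcal/mol, against 71.3 kcal/mol computed: 0.1 kcal/mol apart, inside the margin.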